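How high is the barrier this amide must climb? Turn to the drawing: `c1c2c(cc(Br)c1)[cH:4][c:5]([NH:7][C:3]([c:6]1ccc(OC)c[cH:2]1)=[O:8])c(=O)n2C` You see a methoxyphenyl ring attached to the carbonyl carbon C3, which also carries O8. N7 joins C3 to C5 of a methylated, brominated quinolinone, H7 sits on N7, and C4 stands beside C5 in that ring system. The moving part is C3-N7. What happens here is a rotation around the carbon-nitrogen bond in an N-aryl amide. H7 and C5 trade places: H7 is on the side of O8 at the outset, C5 at the finish. A neural network potential named OrbMol v2 supplied both energies and geometries.

A forecaster saw only this drawing and the motion. The forecaster read the start as the unfavoured arrangement of a secondary amide and judged that the end should lie clearly lower, as it relieved the crowding between the aromatic units sitting face to face and aligned the C3-O8 and N7-H7 dipoles favourably. This scaffold, the forecaster thought, offered extra contacts as well, with H7 pointing at the neighbouring ring carbonyl and the hydrogen on C4 touching O8, which would keep the whole anilide flat and favour the end beyond what a plain anilide would give. The barrier, in that reasoning, came from breaking the overlap between the lone pair on N7 and the carbonyl. That overlap seemed already weakened, for the lone pair leaked into the electron-poor ring at C5 and the methoxyphenyl group on C3 donated into the carbonyl. Counting up from the stable end and taking away the gap between the forms, the forecaster arrived at a moderate climb from the start. At the transition state the forecaster pictured C3-N7 losing its partial double bond character and N7 becoming pyramidal.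

Now turn to the calculation. The zero is the starting form, in gas-phase electronic energy, unless said otherwise. It gives a barrier of 8.2 kcal/mol in electronic energy, and alongside it a barrier of 8.1 kcal/mol in free energy at 298 K, low modes after Grimme. The barrier belongs to a single initial conformer. The guess for the barrier in electronic energy, 11.0 kcal/mol, lay 2.8 kcal/mol too high. Turn around at the top and you face a return barrier of 14.7 kcal/mol in electronic energy.

Where does the finish lie? Counted from the start, the final form is 6.5 kcal/mol lower in electronic energy. In free energy at 298 K the end lies at -6.3 kcal/mol against the start. For end minus start in electronic energy the guess, -6.5 kcal/mol, equals what was computed.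

What does the bond itself do? At the outset C3-N7 is 1.39 Å, at the top 1.44 Å, at the finish 1.37 Å. The guess of 1.43 Å for the axis at the saddle point was 0.01 Å too short. At the outset the angle sum at N7 is 359°, at the top about 345°, at the finish 360°. Just one of the two paths over the top was calculated. C3-O8 is 1.21 Å at the outset, 1.20 Å at the top and 1.22 Å at the finish.

How far does the amide turn? The torsion angle O8-C3-N7-H7 reads 71° at the top, against about 15° at the outset and about 175° at the finish. At the top the torsion O8-C3-N7-C5 comes to -65°; it is about -155° at the outset and about 0° at the finish. At the top H7 and C5 straddle the carbonyl plane and lean toward O8.

And the aromatic rings? C6-C3 turns as well on the way. The tilt about C6-C3, counted from flat, reads about 5° at the top, against about 40° at the outset and about 20° at the finish. The tilt about N7-C5, counted from flat, goes from about 10° at the outset to about 25° at the top and to about 5° at the finish. The potential imitates ωB97M-V/def2-TZVPD.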